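`C/[CH:3]=[CH:7]/N.C[C:8](N)=[O:5]`

To the forecaster, the step was a four-centre closure between two double bonds, and it reasoned that such a closure would allow only poor orbital overlap. The forecaster concluded that the barrier should therefore be high. The forecaster argued that the enamine's nucleophilic carbon would be C3, and it thought the pairing asked for here would set the polarities of the partners against each other. The forecaster judged the amide carbon to be a weak electrophile, and it expected no help from charge transfer between the partners. The forecaster reasoned that carbon-carbon bonding would carry the greater covalent stabilisation, so it expected a shorter carbon-carbon contact and a longer carbon-oxygen contact at the saddle point. The forecaster assumed that the four-membered product would gain little or no energy over the reactants, and it inferred that the transition state should be late, with fairly short forming bonds.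

The drawn structures can be read directly. The reactants are the enamine `C/[CH:3]=[CH:7]/N` and the amide `C[C:8](N)=[O:5]`; the product is the oxetane `C[C:8]1(N)[O:5][CH:3](C)[CH:7]1N`. In the enamine, C7 bears the amino group and C3 bears a methyl group. In the amide, C8 carries a methyl group, an amino group and the doubly bonded O5. Between reactants and product C8-C7 forms and O5-C3 forms. C7-C3 drops to a single bond, and C8-O5 drops to a single bond. The four reacting atoms make up a ring of four at the transition state, and the product side is one molecule.

How close are the partners at the saddle point? The calculation gives lengths of 2.06 Å for C8-C7 and 1.94 Å for O5-C3 at the transition state. A word on terms comes next: by bond order is meant the Wiberg bond order in the IAO basis, by charge the IAO charge, at B3LYP-D3(BJ)/def2-SVP on the data set's geometries. On the two new bonds, the bond order of C8-C7 at the transition state, 0.39, and that of O5-C3, 0.36, are about the same. On how far each has come: C8-C7 has made 42% of its change in bond order at the transition state, and O5-C3 has made 38% of its change in bond order. The two former double bonds appear in the calculation as C7-C3 with a bond order of 1.22 and C8-O5 with a bond order of 1.14. The calculation also gives a synchronicity of 0.95 at the transition state. The charges on the carbonyl atoms come out as 0.45 e on C8 at the transition state and -0.62 e on O5, and those on the alkene carbons as -0.21 e on C7 and 0.09 e on C3.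

The question of height remains, and it needs a convention: what follows is electronic energy at B3LYP-D3/TZVP in the gas phase wherever nothing else is named, with each barrier counted from the separate reactants, each as the data set optimised it on its own. The energies are the RGD1 data set's own, at B3LYP-D3/TZVP; the set assigned the saddle point to this reaction with a trained classifier and reports no path followed from it at a DFT level; bond orders and charges are ours, at B3LYP-D3(BJ)/def2-SVP on the data set's geometries. For the forward direction the calculation gives a barrier of 64.7 kcal/mol in electronic energy at B3LYP-D3/TZVP in the gas phase (above the separate reactants, each as the data set optimised it on its own). For the balance between the two sides it gives a reaction energy of 16.7 kcal/mol in electronic energy at B3LYP-D3/TZVP in the gas phase (between the molecules of the two sides, each as the data set optimised it on its own). For the way back, opening the oxetane, it gives a reverse barrier of 48.1 kcal/mol in electronic energy at B3LYP-D3/TZVP in the gas phase (above the product as the data set optimised it on its own).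

The verdicts can now be taken item by item. On the height: the blind forecast of 44.0 kcal/mol for the barrier in electronic energy at B3LYP-D3/TZVP in the gas phase (above the separate reactants, each as the data set optimised it on its own) came out 20.7 kcal/mol too low. On the carbon-carbon contact: the blind forecast of 1.98 Å for C8-C7 at the transition state came out 0.08 Å too short, which counts as a hit. On the carbon-oxygen contact: the forecast of 2.20 Å for O5-C3 came out 0.26 Å too long. On the position of the saddle point between the two sides: the blind forecast that the transition state would be late does not hold: this is a central transition state.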